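On seeing `[NH:8]=[NH:6].C/[N:3]=[CH:7]/c1cccc(C#N)c1>>C[NH:3][CH2:7]c1cccc(C#N)c1.[N:8]#[N:6]`, the forecaster thought of the dinitrogen on the right as the driving force of the step. The step drawn here, read from left to right, is a transfer of two hydrogens from cis-diimide to an imine. Partner A is `[NH:8]=[NH:6]`, which bears N8, H6, N6 and H8, and partner B is `C/[N:3]=[CH:7]/c1cccc(C#N)c1`, which bears N3 and C7.

Read off the drawing, N8 and N6 are joined by a double bond on the left, with H8 on N8 and H6 on N6. In partner B a double bond joins C7 to N3. N3 carries a methyl group, and C7 carries a benzene ring whose cyano group stands meta to it. On the right N8 and N6 have left as dinitrogen, C7 holds the former H8 and N3 holds the former H6. Two bonds form, H8-C7 and H6-N3, and two break, H8-N8 and N6-H6.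

What has to be known? How high the barrier stands, how long the changing bonds are at the transition state, and what kind of transition state it is.

The forecaster reasoned that the release of dinitrogen would make the step strongly exothermic. It thought of N3 as the basic end of the imine, and it expected H6 to move to N3 somewhat ahead of H8 moving to C7. The forecaster reasoned that the forming H6-N3 contact would still be long. It assumed that the H8-N8 bond would be stretched only modestly. For the barrier, the forecaster argued that the transfer would have to pay for partial loss of nitrogen-nitrogen pi bonding (a mistake, since that bond goes from double to triple and it is the imine that loses its pi bond) and for bending both hydrogens into position. It reasoned that the exothermicity would lower that price, and that the pairing of an acidic nitrogen-hydrogen with the basic imine nitrogen would lower it further. It concluded that the transition state should be central.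

What lies between the two ends of the step? The calculation finds a transition state with a single imaginary frequency of 817i cm-1, and the path runs in one stage.

How long is H6-N3 at that point? At its goal this bond shows H6-N3 measuring 1.02 Å at the product end of the path; the optimised structure has H6-N3 measuring 1.41 Å at the transition state. The forecast of 1.32 Å for H6-N3 was 0.09 Å too short, which counts as a hit.

Next comes the bond that H8 has to leave. The path opens with H8-N8 measuring 1.06 Å at the reactant end of the path and passes through H8-N8 measuring 1.14 Å at the transition state. The forecast of 1.20 Å for H8-N8 was 0.06 Å too long, which counts as a hit.

The remaining two bonds show H8-C7 measuring 1.71 Å and N6-H6 measuring 1.19 Å. H8-N8 at the transition state, 1.14 Å, is shorter than N6-H6, 1.19 Å.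

Which motions carry the imaginary mode? H6-N3 makes up 46% of the stretching of the four forming and breaking bonds in the imaginary mode, and N6-H6 makes up 29% of the stretching of the four forming and breaking bonds in the imaginary mode.

The next question needs a scale. Charges are IAO charges and bond orders are Wiberg bond orders in the IAO basis, at B3LYP-D3(BJ)/def2-SVP. How much of each bond has been made or lost by the transition state? The forming pair has a bond order of 0.18 for H8-C7 at the transition state and a bond order of 0.32 for H6-N3. The breaking pair has a bond order of 0.71 for H8-N8 and a bond order of 0.59 for N6-H6.

What of H8 on its way from N8 to C7? H8-N8 has covered 19% of the way to its product bond order, and H8-C7 has covered 17% of the way to its product bond order. H8-N8 and H8-C7 are about equally far along at the transition state.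

And H6 on its way from N6 to N3? N6-H6 has covered 29% of the way to its product bond order at the transition state, and H6-N3 has covered 29% of the way to its product bond order. N6-H6 and H6-N3 are about equally far along at the transition state. On average the four forming and breaking bonds stand at 23% of their change in bond order at the transition state. The blind forecast that the transition state would be central does not hold: this is an early transition state.

Which way does charge move between the partners? Partner A has given up 0.11 e of charge at the transition state, and partner B has taken up 0.11 e of charge at the transition state. Which pairing of frontier orbitals stands closer? The gap from the HOMO of partner B to the LUMO of partner A at B3LYP-D3(BJ)/def2-SVP, 5.7 eV, is larger than the gap from the HOMO of partner A to the LUMO of partner B at B3LYP-D3(BJ)/def2-SVP, 4.7 eV.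

That leaves the energies. Energies are given in electronic energy at B3LYP-D3(BJ)/def2-TZVP//B3LYP-D3(BJ)/def2-SVP in the gas phase, unless something else is named, and a barrier is counted from the complex of the two partners. For the step as a whole the calculation has a reaction energy of -62.1 kcal/mol in electronic energy between the minima at the two ends of the path at B3LYP-D3(BJ)/def2-TZVP//B3LYP-D3(BJ)/def2-SVP in the gas phase.

What does it cost to bend the partners into shape? The electronic distortion energy of partner A at B3LYP-D3(BJ)/def2-SVP in the gas phase, 10.7 kcal/mol, is larger than that of partner B, 4.3 kcal/mol. What passes between them once they are bent? Their meeting brings an electronic interaction energy of -21.3 kcal/mol between the two distorted partners at the transition state at B3LYP-D3(BJ)/def2-SVP in the gas phase.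

How high, then, is the barrier? The barrier in electronic energy above the complex of the two partners in the gas phase, always with the saddle point and the minima on both sides as optimised at B3LYP-D3(BJ)/def2-SVP, comes to 2.8 kcal/mol at B3LYP-D3(BJ)/def2-SVP, 7.2 kcal/mol at M06-2X/6-31G(d), 7.7 kcal/mol at ωB97X-D/6-311+G(d,p), 5.9 kcal/mol at ωB97X-D/def2-SVP and 4.8 kcal/mol at B3LYP-D3(BJ)/def2-TZVP. The blind forecast of 21.0 kcal/mol for the barrier in electronic energy above the complex of the two partners at B3LYP-D3(BJ)/def2-TZVP//B3LYP-D3(BJ)/def2-SVP in the gas phase was 16.2 kcal/mol too high.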